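`CC(=O)[C:9]#[N+:4][O-:7].CO/[CH:3]=[CH:5]/[N+](=O)[O-]`

Ring where the bonds change: five atoms, C9, N4 and O7 from one molecule, C3 and C5 from the other. The step as drawn is `CC(=O)[C:9]#[N+:4][O-:7].CO/[CH:3]=[CH:5]/[N+](=O)[O-]>>CO[C@H:3]1[O:7][N:4]=[C:9](C(C)=O)[C@@H:5]1[N+](=O)[O-]`. As drawn, from left to right, this step is a 1,3-dipolar cycloaddition of a nitrile oxide to an alkene.

Left side, first molecule: `CC(=O)[C:9]#[N+:4][O-:7]`. C9 is triply bonded to N4, N4 carries a formal plus charge and O7 a formal minus charge. An acetyl group sits on C9. Left side, second molecule: `CO/[CH:3]=[CH:5]/[N+](=O)[O-]`, an alkene whose double bond is C5-C3, drawn E, with a methoxy group on C3 and a nitro group on C5.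

Right side: one molecule, `CO[C@H:3]1[O:7][N:4]=[C:9](C(C)=O)[C@@H:5]1[N+](=O)[O-]`, in which the five atoms are closed into a ring. Two bonds form: C9-C5 and O7-C3. No bond is gone outright; what goes is part of a multiple bond. C5-C3 drops to a single bond. C9-N4 is drawn triple on the left and double on the right. N4 and O7 are neutral on the right, their formal charges gone.

Substituents at the reacting atoms: the acetyl group stays on C9, now a ring carbon. C3 ends up bearing two oxygens, the methoxy oxygen and O7. C3 and C5 each keep one hydrogen and are drawn as defined stereocentres in the product.

Throughout this class two molecules become one; each reaction energy is the difference between the separate, relaxed molecules of the two sides: what the product side has, less what the reactant side has; everything here is at B3LYP-D3(BJ)/def2-SVP in the gas phase, the geometries and harmonic frequencies too. This step's reaction energy is -43.6 kcal/mol in electronic energy and -40.5 kcal/mol with zero-point energy: a correction of +3.1 kcal/mol. Zero-point energy is what vibrations hold even at absolute zero; where two molecules join, part of their translation and rotation turns into new vibrations, which add to the product side's zero-point energy. Over 22,029 computed steps of every class in which two molecules become one (up to 28 non-hydrogen atoms), the median of the corrections is +4.5 kcal/mol and four in five fall between +3.4 kcal/mol and +5.6 kcal/mol; without a class to go by, the estimate is the electronic reaction energy plus 4.5 kcal/mol, give or take 1.1 kcal/mol. That margin comes from the classes counted, most of them cycloadditions, and holds less often outside them. Among 1,539 counted steps of this class the median correction is +3.8 kcal/mol; +3.0 kcal/mol to +4.6 kcal/mol holds four in five; this step lies inside that range. On a further step of the class the estimate of the reaction energy with zero-point energy is its electronic reaction energy plus 3.8 kcal/mol, give or take 0.8 kcal/mol, as far as that range reaches from the median; it is the correction's spread that the margin measures: how accurate the reaction energy is at this level is another matter. On this step, by the count of molecules alone, -43.6 kcal/mol plus 4.5 kcal/mol gives -39.1 kcal/mol, 1.4 kcal/mol from the computed -40.5 kcal/mol: outside the count's margin of 1.1 kcal/mol. Worked with the class's median, -43.6 kcal/mol plus 3.8 kcal/mol comes to -39.8 kcal/mol, 0.7 kcal/mol from the computed -40.5 kcal/mol, inside the class's margin of 0.8 kcal/mol; here the class's rule comes nearer. B3LYP-D3(BJ)/def2-SVP puts this step's electronic reaction energy too high: on the same geometries ωB97M-V/def2-TZVP gives -51.9 kcal/mol.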